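What barrier belongs to the step `[CH:4](=[CH:8]\C(=O)c1cc(c2c(c1)CC(C)(O2)C)Cl)/C(O)=O.[CH:1]1[CH:6]=[CH:7]C[CH:9]=1.c1(Nc2c(c(=O)c2Nc2ccccc2)=O)ccccc1>>[C@@H:9]12C[C@H:7]([CH:6]=[CH:1]2)[C@H:4]([C@@H:8]1C(c1cc2c(c(c1)Cl)OC(C)(C)C2)=O)C(O)=O.c1(ccccc1)Nc1c(c(=O)c1=O)Nc1ccccc1`, and how long are C4-C7 and C8-C9 at the transition state?

On seeing the structures, the forecaster reasoned that the cyclopentadiene would add across the carbon-carbon double bond of the substrate in one concerted but asynchronous act. It reasoned that the diphenylsquaramide would stay unchanged overall. The forecaster pictured its two nitrogen-hydrogen groups clamping a carbonyl oxygen of the substrate and drawing electron density from the alkene. The forecaster saw the drawings, the bonds that change, the method and what was asked, but no number.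

The forecaster judged that the aryl ketone on C8 would be a better acceptor than the carboxylic acid on C4. It expected C4, the carbon beta to the ketone, to be the more electrophilic end of the alkene. The forecaster reasoned that C7 would attack there first, with C4-C7 the more advanced bond and C8-C9 noticeably longer. The forecaster thought the opposing acid group would moderate this polarisation. It expected a clear but not extreme gap between the two lengths.

For the barrier, the forecaster reasoned that the second acceptor and the clamped carbonyl would both bring it below that of a simple acrylate with the cyclopentadiene. It argued that the partners would begin bound to each other, and that their contacts would be partly lost on the climb and offset some of that gain. The forecaster assumed that charge transfer would get no help in the gas phase.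

Read left to right, the step is a Diels-Alder reaction of an unsaturated carbonyl compound with a squaramide beside it.

The energies and geometries were computed with a neural network potential, OrbMol v2. The potential aims to copy ωB97M-V/def2-TZVPD. Geometries and energies both carry a correction from a small network taught on like steps at the potential's target DFT level.

Gas-phase electronic energy is meant, counted from the starting minimum; at the start of the path the molecules form one complex.

How high does the calculation place the step? It arrives at an activation barrier of 11.6 kcal/mol. One conformer and arrangement of the partners was followed, and a lower one may exist.

The blind forecast of 11.0 kcal/mol for the barrier lay 0.6 kcal/mol too low.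

The step also carries a reaction energy that comes to -25.7 kcal/mol from the first minimum to the last, where the products lie together as one complex.

Now the bonds. The bond orders are of Wiberg's kind, computed with GFN2-xTB.

In the reactants C4 and C7 are unbonded, and so are C8 and C9. In the product each of these pairs is joined by a new bond, C8-C4, C7-C6 and C1-C9 are single bonds, and C6-C1 is a double bond.

One new bond appears with C4-C7 at 1.57 Å at the product end of the path. The optimised saddle-point geometry has a C4-C7 length of 2.11 Å in the transition state, with a bond order of 0.36 for C4-C7.

The guess of 2.08 Å for C4-C7 ended up 0.03 Å too short.

The alkene of the substrate comes with a bond order of 1.42 for C8-C4. Across the diene carbons the computation gives a bond order of 1.41 for C7-C6, a bond order of 1.41 for C6-C1 and a bond order of 1.48 for C1-C9.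

The remaining new bond appears with C8-C9 of length 1.57 Å at the path's product end. The computed geometry has a bond order of 0.24 for C8-C9 at the transition state and C8-C9 measuring 2.34 Å at the transition state.

The forecast of 2.60 Å for C8-C9 ended up 0.26 Å too long. Not drawn is a hydrogen bond at all three points, from a hydrogen on nitrogen of the diphenylsquaramide to a carbonyl oxygen (two bonds from C8). Not drawn is a hydrogen bond at all three points, from another hydrogen on nitrogen of the diphenylsquaramide to a carbonyl oxygen (two bonds from C8).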